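`COC(=O)[C:5]#[N+:7][S-:1].C[C:3]1=[CH:8]CCC1=O`

Start with what hangs on the atoms that react. In the sulfur-bearing partner the ester group sits directly on C5, C5 is joined to N7 by a triple bond, and N7 is joined to S1. N7 carries the formal plus charge and S1 the formal minus. The other partner is a five-membered ring ketone. Its ring double bond runs between C3 and C8. C3 carries a methyl group and stands next to the ketone carbon, while C8 carries one hydrogen and stands next to a ring methylene.

The step as drawn is `COC(=O)[C:5]#[N+:7][S-:1].C[C:3]1=[CH:8]CCC1=O>>COC(=O)[C:5]1=[N:7][S:1][C@H:8]2CCC(=O)[C@@:3]12C`. As drawn, from left to right, this step is a 1,3-dipolar cycloaddition of a nitrile sulfide to an alkene.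

Reading across the arrow, C5 ends up bonded to C3 and S1 ends up bonded to C8. So two bonds form, C5-C3 and S1-C8. C5-N7 drops to a double bond, and C3-C8 drops to a single bond. The drawn product holds a new five-membered ring with nitrogen and sulfur side by side, sharing an edge with the old carbon ring. The ester group and the ketone stand unchanged on both sides of the arrow. C3 now has four carbon neighbours, its methyl group among them.

What I want from the calculation is how the atoms move between those two drawings and what that costs. In what comes next, energies are given in electronic energy at B3LYP-D3(BJ)/def2-SVP in the gas phase, unless something else is named, and a barrier is counted from the complex of the two partners. Throughout, by bond order is meant the Wiberg bond order in the IAO basis, by charge the IAO charge.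

The gaps to watch are those between C5 and C3 and between S1 and C8. In the calculation, at 2% of the stretch of the path in which the bonds change the electronic energy at B3LYP-D3(BJ)/def2-SVP in the gas phase is 6.8 kcal/mol above the complex of the two partners, with C5-C3 at 2.70 Å (bond order 0.04), S1-C8 at 2.88 Å (0.08).

How high is the barrier? The calculation finds a barrier of 14.2 kcal/mol in electronic energy above the complex of the two partners at B3LYP-D3(BJ)/def2-SVP in the gas phase. Beside it stands a barrier of 15.0 kcal/mol in electronic energy above the complex of the two partners at ωB97M-V/def2-TZVP//B3LYP-D3(BJ)/def2-SVP in the gas phase.

Where does the transition state lie? The transition state lies at 38% of the stretch of the path in which the bonds change. Judged by how far the bond changes have come, the transition state is early.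

How many stages does the path have? The path runs in one stage.

And do the two new bonds change together or one after the other? C5-C3 is half changed at 53% of the stretch of the path in which the bonds change, and S1-C8 is half changed at 49% of that stretch.

Back now to the gaps at C5-C3 and S1-C8. Then, at 99% of the stretch of the path in which the bonds change the electronic energy at B3LYP-D3(BJ)/def2-SVP in the gas phase is 18.9 kcal/mol below the complex of the two partners, with C5-C3 at 1.57 Å (bond order 0.91), S1-C8 at 2.03 Å (0.90). At 99% of that stretch the path is not yet at its end: the energy there lies 8.0 kcal/mol above the minimum at the product end of the path. The step has a -26.9 kcal/mol reaction energy in electronic energy between the minima at the two ends of the path at B3LYP-D3(BJ)/def2-SVP in the gas phase. With the geometries unchanged, a better level, ωB97M-V/def2-TZVP, gives this step a reaction energy of -39.1 kcal/mol.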